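Trust only the drawing at the outset. On the left of `C[C:8](=[O:1])[C@H:7](C(F)F)[SiH:9](C)C>>C/[C:8]([O:1][SiH:9](C)C)=[CH:7]/C(F)F`, C8 bears a methyl group and a double bond to O1, while its neighbour C7 bears a hydrogen, a difluoromethyl group and Si9, and Si9 bears two methyl groups and a hydrogen. On the right, Si9 sits on O1, C7 keeps its hydrogen and its difluoromethyl group, and C8 keeps its methyl group. Read across the arrow, Si9-O1 forms and Si9-C7 breaks, C8-O1 drops to a single bond and C7-C8 rises to a double bond. The step drawn here, read from left to right, is a 1,3-shift of a silyl group from carbon to oxygen.

The forecaster pictured Si9, C7, C8 and O1 in a cyclic arrangement. The forecaster reasoned that this arrangement would cost energy. It reasoned that the difluoromethyl group on C7 should lower the barrier a little. The forecaster argued that the strong new silicon-oxygen bond should help as well. The forecaster thought that silicon's liking for oxygen would bring O1 onto Si9 before the silicon-carbon bond had stretched appreciably. It concluded that silicon-oxygen bond formation would run ahead of silicon-carbon bond breaking. The forecaster judged that the cyclic coupling would balance the two changes. It concluded that the transition state would be central. It expected a single continuous stage with no intermediate along the way.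

Each of those claims needs testing. What follows is electronic energy at B3LYP-D3(BJ)/def2-SVP in the gas phase wherever nothing else is named, with each barrier counted from the minimum at the reactant end of the path. Bond orders are Wiberg bond orders in the IAO basis and charges are IAO charges.

Where does the transition state lie? The transition state comes at 53% of the stretch of the path in which the bonds change. And where is Si9 there, between C7 and O1? At 53% of the stretch of the path in which the bonds change the electronic energy at B3LYP-D3(BJ)/def2-SVP in the gas phase is 37.8 kcal/mol above the minimum at the reactant end of the path, with Si9-O1 at 1.97 Å (bond order 0.42), Si9-C7 at 2.37 Å (0.36). The blind forecast that the transition state would be central holds: judged by how far the bond changes have come at the transition state, 56% on average (under 40% early, over 60% late), the transition state is central; the per cent of the stretch says where it lies on the way, which is another measure.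

How do Si9-O1 and Si9-C7 stand against each other at that saddle point? At the transition state, Si9-O1 and Si9-C7 are about equally far along. Across the whole stretch, Si9-O1 is half changed at 49% of the stretch of the path in which the bonds change, and Si9-C7 is half changed at 50% of that stretch. Turning to the sequence: the blind forecast that Si9-O1 would change before Si9-C7 along the path stays open: the calculation does not settle it.

Does the path pause anywhere on the way? The forecast that the path would run in one stage holds: along the path the bonds change in one stage.

How high is the saddle point, then? The calculation gives a barrier in electronic energy above the minimum at the reactant end of the path at ωB97M-V/def2-TZVP//B3LYP-D3(BJ)/def2-SVP in the gas phase that comes to 34.3 kcal/mol. The path's own figure is a barrier in electronic energy above the minimum at the reactant end of the path at B3LYP-D3(BJ)/def2-SVP in the gas phase that comes to 37.8 kcal/mol. The blind forecast of 28.0 kcal/mol for the barrier in electronic energy above the minimum at the reactant end of the path at B3LYP-D3(BJ)/def2-SVP in the gas phase lies 9.8 kcal/mol under the calculated value.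

What is left between Si9 and C7 towards the close of the stretch, and what stands between Si9 and O1? At 98% of the stretch of the path in which the bonds change the electronic energy at B3LYP-D3(BJ)/def2-SVP in the gas phase is 19.2 kcal/mol above the minimum at the reactant end of the path, with Si9-O1 at 1.76 Å (bond order 0.69), Si9-C7 at 2.88 Å (0.03). At 98% of that stretch the path is not yet at its end: the energy there lies 26.1 kcal/mol above the minimum at the product end of the path. The step as a whole has a reaction energy in electronic energy between the minima at the two ends of the path at B3LYP-D3(BJ)/def2-SVP in the gas phase that comes to -6.9 kcal/mol.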